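The problem as it is set concerns the step `C=[C:9](C)[O:2][CH2:3][O:6]O>>[O:2]=[CH2:3].C=[C:9](C)[O:6]O`, in which the reactant `C=[C:9](C)[O:2][CH2:3][O:6]O` gives the products `[CH2:3]=[O:2]` and `C=[C:9](C)[O:6]O`. How high is the barrier above the reactant, and what are the distances C9-O6, C9-O2 and C3-O6 at the transition state? Bond orders (Wiberg, IAO basis) and IAO charges are ours, at B3LYP-D3(BJ)/def2-SVP on the geometries of the RGD1 data set. The saddle point and the energies are that set's own: electronic energies at B3LYP-D3/TZVP in the gas phase, each side as the set optimised it, each molecule on its own. The set assigned the saddle point to this reaction with a trained classifier, and it reports no path followed from it at a DFT level.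

The solution begins with the drawn structures. In the reactant C9 is bonded to O2, O2 to C3, and C3 to O6, which carries the hydroxyl oxygen. In the products C9 is bonded to O6, and O2 and C3 make up the carbonyl group of the small fragment. Hence C9-O6 forms, C9-O2 breaks and C3-O6 breaks, while C3-O2 rises to a double bond. The four reacting atoms form a ring of four atoms at the transition state.

The forecaster reasoned that a shift through four centres has poor orbital overlap and should be costly. It reasoned that the lone pairs on O2 would assist the loss of C3-O6. The forecaster argued that the substituents on C9 would stabilise a partial positive charge there, and it thought that O6 could attack C9. The forecaster expected these effects to temper the barrier. It expected both breaking bonds to be strongly stretched, with C3-O6 the longer.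

The geometry comes next. The optimised saddle point shows 2.14 Å for C9-O6 and 2.09 Å for C9-O2 and 1.79 Å for C3-O6 at the transition state. For the bond from C9 to the ether oxygen, the forecast of 1.90 Å for C9-O2 was 0.19 Å too short. The forecast of 2.05 Å for C3-O6 was 0.26 Å too long. On how far each bond has changed: C9-O2 stands at 70% of its change in bond order, and C3-O6 stands at 47% of its change in bond order. For the new bond, C9-O6 stands at 28% of its change in bond order.

Now the energies. The calculation gives a barrier above the reactant that comes to 92.2 kcal/mol. On this height, the blind forecast of 41.0 kcal/mol for the barrier was 51.2 kcal/mol too low. The two sides differ by a reaction energy that comes to 15.3 kcal/mol. The back reaction has a reverse barrier of 76.9 kcal/mol above the separate products.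

The answer: a barrier of 92.2 kcal/mol above the reactant at B3LYP-D3/TZVP; C9-O6 at 2.14 Å and C9-O2 at 2.09 Å and C3-O6 at 1.79 Å at the transition state.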